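`CC(=O)[C:8]#[N+:4][N-:2]C.C[C:6](c1ncco1)=[O:5]`

Start with the ring of five atoms in which the bonds change: C8, N4, N2, C6 and O5, in that order around the ring. You can find every one of them in the reaction as drawn: `CC(=O)[C:8]#[N+:4][N-:2]C.C[C:6](c1ncco1)=[O:5]>>CC(=O)[C:8]1=[N:4][N:2](C)[C@:6](C)(c2ncco2)[O:5]1`. As drawn, from left to right, this step is a 1,3-dipolar cycloaddition of a nitrile imine to a carbonyl group.

Read the molecule on the left with me. C8 carries the acetyl group and is joined to N4 by a triple bond. N4 bears the positive charge. N2 bears the negative charge and carries a methyl group, and it is bonded to N4. Now the molecule on the right. C6 carries a methyl group and a five-membered ring with one nitrogen and one oxygen in it, and C6 is joined to O5 by a double bond.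

Now compare the two sides of the drawing. Two bonds form, C8-O5 and N2-C6, so the ring closes. O5-C6 drops to a single bond. On the right-hand side, C8 and N4 are joined by a double bond, the acetyl group stays on C8, and the methyl group stays on N2. C6 ends up with four single bonds: to O5, to N2, to its methyl group and to the five-membered ring it brought along.

Now walk along the path from the reactant end, and keep two conventions in mind. For the energies, barriers are counted from the complex of the two partners; unless something else is named they are given in electronic energy, in the gas phase, at B3LYP-D3(BJ)/def2-SVP. For the bonds, bond orders are Wiberg bond orders in the IAO basis.

Put your finger on C8-O5 and N2-C6. At 3% of the stretch of the path in which the bonds change the electronic energy at B3LYP-D3(BJ)/def2-SVP in the gas phase is 8.9 kcal/mol above the complex of the two partners, with C8-O5 at 2.57 Å (bond order 0.04), N2-C6 at 2.48 Å (0.08).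

Where does the transition state lie? The transition state comes at 45% of the stretch of the path in which the bonds change.

How high does that saddle point stand? Its height comes out as a barrier of 14.3 kcal/mol in electronic energy above the complex of the two partners at B3LYP-D3(BJ)/def2-SVP in the gas phase. Beside it stands a barrier of 15.2 kcal/mol in electronic energy above the complex of the two partners at ωB97M-V/def2-TZVP//B3LYP-D3(BJ)/def2-SVP in the gas phase.

And how far have the two forming bonds changed at that saddle point? The two forming bonds have made 26% of their change in bond order at the transition state, on average: by that measure (under 40% early, over 60% late) it is early; where it lies on the way, in per cent of the stretch, is another measure.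

Along the path the bonds change in one stage.

Now return to C8-O5 and N2-C6, and read off their lengths once more. At 98% of the stretch of the path in which the bonds change the electronic energy at B3LYP-D3(BJ)/def2-SVP in the gas phase is 22.7 kcal/mol below the complex of the two partners, with C8-O5 at 1.43 Å (bond order 0.96), N2-C6 at 1.59 Å (0.86). At 98% of that stretch the path is not yet at its end: the energy there lies 8.8 kcal/mol above the minimum at the product end of the path. The calculation gives a reaction energy in electronic energy between the minima at the two ends of the path at B3LYP-D3(BJ)/def2-SVP in the gas phase that comes to -31.5 kcal/mol. For steps of this kind the more reliable ωB97M-V/def2-TZVP puts the reaction energy about 8 kcal/mol lower than B3LYP-D3(BJ)/def2-SVP does, which would make it about -40 kcal/mol for this step.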